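Start with the groups on the reacting atoms in `N[c:6]1[nH][c:2](N)[c:1](O)[cH:7]1>>N[C@:6]12N[C@@:2]1(N)[C:1](O)=[CH:7]2`: C2 and C6 each carry an amino group, C1 carries a hydroxy group, and C7 carries a hydrogen. In this step a carbon-carbon bond forms, an aromatic carbon-carbon bond becomes a double bond, two aromatic carbon-carbon bonds become single bonds and two aromatic carbon-nitrogen bonds become single bonds; the steps of its class, steps that start from one molecule, taken from two public data sets and computed anew, all share this pattern of bonds between the same elements. The class takes in which changing bonds share an atom and leaves out all else in a structure; in size the members go up to 9 non-hydrogen atoms.

What is the starting molecule? It is a pyrrole, a five-membered ring made of C1, C2, C6, C7 and a nitrogen that bears a hydrogen. Where does that nitrogen stand? It lies between C2 and C6, the two carbons with the amino groups, and C1 and C7 complete the ring on the other side. Which bond is new? C2-C6 forms, joining the two carbons next to the ring nitrogen. And the two double bonds of the drawn ring? C2-C1 drops to a single bond, C6-C7 drops to a single bond, and C1-C7 rises to a double bond. What do you have in the product? You have two new rings sharing the C2-C6 bond: a three-membered ring of C2, C6 and the nitrogen, and a four-membered ring of C2, C1, C7 and C6. C2 and C6 now each bear four neighbours: the amino group, the ring nitrogen, each other and one further ring carbon. C1 and C7 are the ends of the new double bond, with the hydroxy group on C1 and the hydrogen on C7.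

Both barriers count from the minimum at the reactant end of the path, at B3LYP-D3(BJ)/def2-SVP in the gas phase, with geometries and harmonic frequencies of that level; in this class one molecule passes through the saddle point. A barrier with zero-point energy is the electronic barrier plus the change in the energy that vibrations retain at absolute zero. -2.1 kcal/mol: that is the correction of this step, whose barrier is 83.1 kcal/mol in electronic energy and 81.0 kcal/mol with zero-point energy. -2.4 kcal/mol is the median correction over 58 of the class's steps, and -2.9 kcal/mol to -1.6 kcal/mol holds four in five of them; the step told here lies inside that range. To estimate a further step of this class, take 2.4 kcal/mol off its electronic barrier and expect to be within 0.8 kcal/mol, as for at least four in five counted steps. Tried on this step: 83.1 kcal/mol with 2.4 kcal/mol taken off comes to 80.7 kcal/mol; the calculation gives 81.0 kcal/mol: 0.3 kcal/mol off, inside the margin.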